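Note to self, reading the drawing before anything else: `O=C1CC[N+:5](=[CH2:6])[N-:7]1.C[C:1]#[C:8]C=O>>C[C:1]1=[C:8](C=O)[CH2:6][N:5]2CCC(=O)[N:7]21`. In the ring partner, C6 is a bare methylene end, double-bonded to N5, and N5 carries the formal plus charge. N7 carries the formal minus charge; it is bonded to N5 on one side and to the ring carbonyl carbon on the other. In the alkyne, C1 bears a methyl group and C8 bears an aldehyde group. Comparing the two sides of the arrow, two bonds form: C6-C8 and N7-C1. C6-N5 drops to a single bond, and C8-C1 drops to a double bond. The product as drawn holds two five-membered rings that share a nitrogen-nitrogen bond.

As drawn, from left to right, this step is a 1,3-dipolar cycloaddition of an azomethine imine to an alkyne.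

How high is the climb from the separated molecules to the saddle point? Which number do I mean when I write "the barrier"? How far apart do the different kinds of energy put that one saddle point? And where does the step end up?

One convention for everything below: energies are given in electronic energy at ωB97M-V/def2-TZVP//B3LYP-D3(BJ)/def2-SVP in the gas phase and a barrier is counted from the separated molecules, unless something else is named. On that footing, the calculation finds a barrier that comes to 4.7 kcal/mol in electronic energy above the separated molecules at ωB97M-V/def2-TZVP//B3LYP-D3(BJ)/def2-SVP in the gas phase. This bare electronic number is the bottom rung, and every rung above it describes the same saddle point, counted in a different way.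

Zero-point energy is the vibrational energy that a molecule keeps even in its lowest vibrational state. With that term included, the step has a barrier that comes to 6.1 kcal/mol in electronic energy with zero-point energy above the separated molecules at ωB97M-V/def2-TZVP//B3LYP-D3(BJ)/def2-SVP in the gas phase. Going from electronic energy to electronic energy with zero-point energy at B3LYP-D3(BJ)/def2-SVP in the gas phase raises the barrier, counted from the separated molecules, by 1.4 kcal/mol.

Enthalpy is the next rung. Here the step has a barrier that comes to 5.4 kcal/mol in enthalpy above the separated molecules at ωB97M-V/def2-TZVP//B3LYP-D3(BJ)/def2-SVP in the gas phase. Going from electronic energy to enthalpy at B3LYP-D3(BJ)/def2-SVP in the gas phase moves the barrier, counted from the separated molecules, by 0.7 kcal/mol: the two values count as about the same.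

Free energy comes next, in its harmonic form to begin with. This rung gives a barrier that comes to 19.8 kcal/mol in free energy (harmonic, 1 atm) above the separated molecules at ωB97M-V/def2-TZVP//B3LYP-D3(BJ)/def2-SVP in the gas phase. Going from electronic energy to free energy (harmonic, 1 atm) at B3LYP-D3(BJ)/def2-SVP in the gas phase raises the barrier, counted from the separated molecules, by 15.1 kcal/mol.

Now the low modes get their own treatment. That version of the climb stands at a barrier that comes to 19.7 kcal/mol in free energy (low modes after Grimme, 1 atm) above the separated molecules at ωB97M-V/def2-TZVP//B3LYP-D3(BJ)/def2-SVP in the gas phase. Going from electronic energy to free energy (low modes after Grimme, 1 atm) at B3LYP-D3(BJ)/def2-SVP in the gas phase raises the barrier, counted from the separated molecules, by 15.0 kcal/mol.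

The last rung is the standard state, and both free energies have a second version there. The harmonic treatment now gives a barrier that comes to 17.9 kcal/mol in free energy (harmonic, 1 M) above the separated molecules at ωB97M-V/def2-TZVP//B3LYP-D3(BJ)/def2-SVP in the gas phase. With the other treatment of the low modes, the step has a barrier that comes to 17.8 kcal/mol in free energy (low modes after Grimme, 1 M) above the separated molecules at ωB97M-V/def2-TZVP//B3LYP-D3(BJ)/def2-SVP in the gas phase.

That leaves the far end of the path, the product with its two rings. The step has a reaction energy that comes to -54.0 kcal/mol in electronic energy between the minima at the two ends of the path at B3LYP-D3(BJ)/def2-SVP in the gas phase. The path ends with a reaction energy that comes to -54.8 kcal/mol in electronic energy between the minima at the two ends of the path at ωB97M-V/def2-TZVP//B3LYP-D3(BJ)/def2-SVP in the gas phase.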